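`Fc1ccc(/[CH:8]=[CH:4]/[CH2:2][O:6][C:3](C(F)(F)F)=[NH:9])cc1`

You see a trifluoromethyl group on C3 and a para-fluorophenyl ring on C8 in the step as drawn: `Fc1ccc(/[CH:8]=[CH:4]/[CH2:2][O:6][C:3](C(F)(F)F)=[NH:9])cc1>>Fc1ccc([C@@H:8]([NH:9][C:3](C(F)(F)F)=[O:6])[CH:4]=[CH2:2])cc1`. The step drawn here, read from left to right, is a [3,3]-sigmatropic rearrangement of an allylic imidate to an amide (the Overman type).

What is the molecule on the left? C3 is the imidate carbon. Besides the trifluoromethyl group, it has a double bond to N9, which bears one hydrogen, and a single bond to O6. O6 is bonded to the methylene carbon C2, and C2 is bonded to C4. C4 and C8 share a carbon-carbon double bond, drawn trans, and each of them carries one hydrogen. On the aromatic ring, the fluorine stands para to C8.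

And the molecule on the right? It is an amide in which N9 links the carbonyl carbon C3 to C8. C8 is a stereocentre, drawn as one configuration, and its four partners are N9, the para-fluorophenyl ring, one hydrogen and C4. C4 and C2 make up a vinyl group, with C2 as its methylene end.

Which bonds are new, and which are gone? N9-C8 forms, a new bond from the nitrogen to the ring-bearing carbon. O6-C2 breaks, which separates the oxygen from the methylene carbon. What becomes of the other bonds between these atoms? C3-O6 rises to a double bond, and C2-C4 rises to a double bond. N9-C3 drops to a single bond, and C4-C8 drops to a single bond.

The comparison is of electronic energies in the gas phase; a reaction energy is the difference between the reactant and the product, each at its lowest located minimum; the geometries come from B3LYP-D3(BJ)/def2-SVP and stay the same at both levels. This step's reaction energy is -15.0 kcal/mol at B3LYP-D3(BJ)/def2-SVP and -13.6 kcal/mol at B3LYP-D3(BJ)/def2-TZVP: a shift of +1.4 kcal/mol. Over 279 counted steps of this class, the same change of level shifts the reaction energy by +1.6 kcal/mol in the median, by +0.6 kcal/mol to +2.5 kcal/mol in eight of ten; this step is among those counted and lies inside that span. As to a further step of the class, its reaction energy at B3LYP-D3(BJ)/def2-SVP plus 1.6 kcal/mol stands for the one at B3LYP-D3(BJ)/def2-TZVP, usually to within 1.0 kcal/mol (how far the span above reaches from its median); such a margin covers the move from one level to the other and says nothing of the error left at the second. For this step the rule yields -15.0 kcal/mol plus 1.6 kcal/mol, that is -13.4 kcal/mol; the calculation at B3LYP-D3(BJ)/def2-TZVP has -13.6 kcal/mol; the difference, 0.2 kcal/mol, is inside the margin.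

How often such an estimate holds was counted on some computed cases of the class; for further cases it may hold less often.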